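`C/[C:2]([C:4](N)=[CH2:8])=[NH+:5]/[CH2-:1]`

Nothing about this ring closure is taken on trust here; each claim waits for its number. The ring in which the bonds change has five atoms: C1, N5, C2, C4 and C8. In the reactant `C/[C:2]([C:4](N)=[CH2:8])=[NH+:5]/[CH2-:1]` four of its five links already exist. C1 is a methylene carbon drawn with a negative formal charge, bonded to N5, which carries the positive formal charge and one hydrogen. N5 is drawn with a double bond to C2, the carbon that bears the methyl group. C2 is singly bonded to C4, which bears the amino group, and C4 is drawn with a double bond to the terminal methylene C8. The product `C[C:2]1=[C:4](N)[CH2:8][CH2:1][NH:5]1` is a five-membered ring without formal charges.

What has to happen, read from the drawings alone? C1-C8 forms, and that is the only new link. C8-C4 drops to a single bond. C4-C2 rises to a double bond. C2-N5 drops to a single bond. The whole change is `C/[C:2]([C:4](N)=[CH2:8])=[NH+:5]/[CH2-:1]>>C[C:2]1=[C:4](N)[CH2:8][CH2:1][NH:5]1`.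

Three things remain open, and the drawings answer none of them. How high is the barrier? Where along the path does the transition state lie? Does the change run in a single stage or in several?

Terms must be fixed ahead of any number. On energies: what follows is electronic energy at B3LYP-D3(BJ)/def2-SVP in the gas phase wherever nothing else is named, with each barrier counted from the minimum at the reactant end of the path. On bonding: by bond order is meant the Wiberg bond order in the IAO basis, by charge the IAO charge.

The sceptic's opening demand is the separation of the two methylene carbons at the start of the stretch, and the energy there. The calculation gives a point for this: 2% into the stretch of the path in which the bonds change, the electronic energy at B3LYP-D3(BJ)/def2-SVP in the gas phase stands at 4.9 kcal/mol above the minimum at the reactant end of the path; C1-C8 is 2.93 Å long (bond order 0.18).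

The next thing to know is the top of the profile. The calculation gives a 10.6 kcal/mol barrier in electronic energy above the minimum at the reactant end of the path at B3LYP-D3(BJ)/def2-SVP in the gas phase. Does a second method give another height on the same geometries? It returns a 9.1 kcal/mol barrier in electronic energy above the minimum at the reactant end of the path at ωB97M-V/def2-TZVP//B3LYP-D3(BJ)/def2-SVP in the gas phase.

Where is that top located? According to the calculation, the transition state comes at 41% of the stretch of the path in which the bonds change. How is that position to be judged? In the calculation, judged by how far the bond changes have come, the transition state is early.

How does the new link itself progress? By the computed bond orders, C1-C8 is half changed at 54% of the stretch of the path in which the bonds change.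

Is there any intermediate halt on the way? The calculation finds that the path has a single stage.

One look beyond the top remains, again at the distance between C1 and C8 and at the energy that goes with it. The calculation gives a point on the product side: 73% into the stretch of the path in which the bonds change, the electronic energy at B3LYP-D3(BJ)/def2-SVP in the gas phase stands at -2.7 kcal/mol above the minimum at the reactant end of the path; C1-C8 is 2.03 Å long (bond order 0.80).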